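`C=C[N:3]=[CH2:6].N[C:2]#[N:5]`

How high is the barrier for joining N5 of `[N:5]#[C:2]N` to N3 of `C=C[N:3]=[CH2:6]`, and how far does that number differ from level to level?

One bond has to be made, N5-N3, and no bond breaks outright: C6-N3 drops to a single bond in the same step. In `C=C[N:3]=[CH2:6]`, N3 carries the vinyl group and is doubly bonded to the methylene carbon C6. In `[N:5]#[C:2]N`, C2 carries the amino group and is triply bonded to the terminal nitrogen N5. The new link therefore joins two nitrogen atoms. The product as drawn, `C=C[N:3]([CH2-:6])[N+:5]#[C:2]N`, has three groups on N3: the vinyl group, C6 and N5. Neither reactant carries a formal charge, whereas the drawn product has a formal positive charge on N5 and a formal negative charge on C6.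

The saddle point and the minima on both sides were optimised at B3LYP-D3(BJ)/def2-SVP, and each other level enters as a single point on those structures. Two questions are open. What height belongs to the level of the geometry? What do the two single-point levels give for the same step, and what shift does each carry?

Energies are given in electronic energy at B3LYP-D3(BJ)/def2-SVP in the gas phase, unless something else is named, and a barrier is counted from the separated molecules. For this addition, the calculation gives a barrier in electronic energy above the separated molecules at B3LYP-D3(BJ)/def2-SVP in the gas phase that comes to 52.6 kcal/mol.

The first single point yields a barrier in electronic energy above the separated molecules at M06-2X/def2-TZVP//B3LYP-D3(BJ)/def2-SVP in the gas phase that comes to 59.9 kcal/mol. Set against B3LYP-D3(BJ)/def2-SVP, M06-2X/def2-TZVP//B3LYP-D3(BJ)/def2-SVP raises the barrier, counted from the separated molecules, by 7.3 kcal/mol, both in electronic energy in the gas phase.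

The second single point comes out as a barrier in electronic energy above the separated molecules at ωB97M-V/def2-TZVP//B3LYP-D3(BJ)/def2-SVP in the gas phase that comes to 58.1 kcal/mol. Set against B3LYP-D3(BJ)/def2-SVP, ωB97M-V/def2-TZVP//B3LYP-D3(BJ)/def2-SVP raises the barrier, counted from the separated molecules, by 5.6 kcal/mol, both in electronic energy in the gas phase.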